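`C[CH:4]=[N+:3]=[N-:9].CC(C)[C:2]#[C:1]C`

Five atoms make up the ring in which the bonds change: C4, N3 and N9 from one molecule, C1 and C2 from the other. The reaction as drawn is `C[CH:4]=[N+:3]=[N-:9].CC(C)[C:2]#[C:1]C>>CC(C)[C:2]1=[C:1](C)[N:9]=[N:3][C@@H:4]1C`. As drawn, from left to right, this step is a 1,3-dipolar cycloaddition of a diazo compound to an alkyne.

The diazo compound `C[CH:4]=[N+:3]=[N-:9]` brings a chain of three reacting atoms. C4 carries a methyl group and one hydrogen and is joined to N3, the atom with the formal positive charge. The terminal atom N9 has the formal negative charge. The alkyne `C[C:1]#[C:2]C(C)C` has a triple bond between C1 and C2; C1 carries a methyl group and C2 an isopropyl group. In the product `C[C:1]1=[C:2](C(C)C)[C@@H:4](C)[N:3]=[N:9]1` these five atoms stand in one ring. The methyl group stays on C1, the isopropyl group on C2, and the methyl group and the hydrogen on C4. The product carries no formal charges.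

Two bonds form, and the drawing names them. C4-C2 joins the carbon end of the diazo compound to the alkyne carbon with the isopropyl group. N9-C1 joins the terminal nitrogen to the alkyne carbon with the methyl group. C4-N3 drops to a single bond. C2-C1 is drawn triple on the left and double on the right.

Now the path from the two partners to the ring, and for this path the level is B3LYP-D3(BJ)/def2-SVP in the gas phase, the energies are given in electronic energy and a barrier is counted from the complex of the two partners, unless something else is named. The bond orders are of Wiberg's kind, in the IAO basis.

Where on this path does the transition state lie? The transition state comes at 32% of the stretch of the path in which the bonds change. The atom pairs to look at there are C4 with C2 and N9 with C1. 32% into the stretch of the path in which the bonds change, the electronic energy at B3LYP-D3(BJ)/def2-SVP in the gas phase stands at 19.3 kcal/mol above the complex of the two partners; C4-C2 is 2.29 Å long (bond order 0.29), N9-C1 is 2.32 Å long (0.24).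

How high is the barrier? The calculation gives a barrier that comes to 19.3 kcal/mol in electronic energy above the complex of the two partners at B3LYP-D3(BJ)/def2-SVP in the gas phase. Beside it stands a barrier that comes to 21.1 kcal/mol in electronic energy above the complex of the two partners at ωB97M-V/def2-TZVP//B3LYP-D3(BJ)/def2-SVP in the gas phase.

How far has the change in bond order gone at the transition state? At the transition state the two forming bonds stand, on average, at 25% of their change in bond order; under 40% counts as early and over 60% as late, so it is early; the per cent of the stretch measures something else, the place on the way. The path runs in one stage.

How long are C4-C2 and N9-C1 toward the close of the stretch in which the bonds change? 97% into the stretch of the path in which the bonds change, the electronic energy at B3LYP-D3(BJ)/def2-SVP in the gas phase stands at 35.1 kcal/mol below the complex of the two partners; C4-C2 is 1.58 Å long (bond order 0.97), N9-C1 is 1.59 Å long (0.96). The path goes on beyond the point at 97% of that stretch: the energy there is still 12.5 kcal/mol above the minimum at the product end of the path. The step has a reaction energy of -47.6 kcal/mol in electronic energy between the minima at the two ends of the path at B3LYP-D3(BJ)/def2-SVP in the gas phase.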